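`COC(=O)[C:1]1=[C:7](c2ccccc2Cl)[C@H:3]2O[C@@H:6]1[CH:8]=[CH:9]2`

Student: If I keep this one saddle point and its minima and only change the level of theory, what happens to the barrier for this step?

Tutor: Begin with the groups on the drawing. C1 carries the ester group, C7 carries the chlorophenyl group, and C1 and C7 share a double bond. C3 is bonded to C7, and C6 is bonded to C1. The chlorophenyl group therefore stands next to C3, and the ester group stands next to C6. C3 and C6 each hold one hydrogen, and the ring oxygen bridges them. C8 and C9 share the other double bond, and each carries only a hydrogen. C9 is bonded to C3, and C8 is bonded to C6.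

Here is the step as drawn: `COC(=O)[C:1]1=[C:7](c2ccccc2Cl)[C@H:3]2O[C@@H:6]1[CH:8]=[CH:9]2>>COC(=O)[c:1]1[c:7](-c2ccccc2Cl)[cH:3]o[cH:6]1.[CH:9]#[CH:8]`.

The step drawn here, read from left to right, is a retro-Diels-Alder loss of an alkyne from a 7-oxanorbornadiene to a furan.

Two bonds break, C3-C9 and C6-C8. C8 and C9 leave as `C#C`, and the rest of the molecule remains as `COC(=O)c1cocc1-c1ccccc1Cl`.

The saddle point and the minima on both sides were optimised at B3LYP-D3(BJ)/def2-SVP in gas phase, and every other level here is a single point on those geometries. Energies are given in electronic energy at B3LYP-D3(BJ)/def2-SVP in the gas phase, unless something else is named, and a barrier is counted from the reactant at its lowest located minimum.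

Now three questions are open. What does each of the other levels do to the barrier? How high is the barrier at each level? And what energy separates the two sides of the reaction at each one?

Take the shifts in turn, starting with the level that keeps the same basis set. Going from B3LYP-D3(BJ)/def2-SVP to B3LYP/def2-SVP//B3LYP-D3(BJ)/def2-SVP, in electronic energy in the gas phase, raises the barrier, counted from the reactant at its lowest located minimum, by 1.5 kcal/mol.

The next level changes the basis set. Going from B3LYP-D3(BJ)/def2-SVP to B3LYP-D3(BJ)/6-31G(d)//B3LYP-D3(BJ)/def2-SVP, in electronic energy in the gas phase, raises the barrier, counted from the reactant at its lowest located minimum, by 2.6 kcal/mol.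

Two levels then share one new functional and differ in basis set. Going from B3LYP-D3(BJ)/def2-SVP to M06-2X/6-311+G(d,p)//B3LYP-D3(BJ)/def2-SVP, in electronic energy in the gas phase, moves the barrier, counted from the reactant at its lowest located minimum, by 0.8 kcal/mol, which counts as about the same. Going from B3LYP-D3(BJ)/def2-SVP to M06-2X/def2-TZVP//B3LYP-D3(BJ)/def2-SVP, in electronic energy in the gas phase, moves the barrier, counted from the reactant at its lowest located minimum, by 0.8 kcal/mol, which counts as about the same.

One further functional remains. Going from B3LYP-D3(BJ)/def2-SVP to ωB97X-D/6-311+G(d,p)//B3LYP-D3(BJ)/def2-SVP, in electronic energy in the gas phase, raises the barrier, counted from the reactant at its lowest located minimum, by 5.2 kcal/mol.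

And the barriers themselves, level by level? With the saddle point and the minima on both sides kept as optimised at B3LYP-D3(BJ)/def2-SVP, the barrier in electronic energy above the reactant at its lowest located minimum in the gas phase comes to 37.5 kcal/mol at B3LYP-D3(BJ)/def2-SVP, 39.0 kcal/mol at B3LYP/def2-SVP, 40.2 kcal/mol at B3LYP-D3(BJ)/6-31G(d), 38.3 kcal/mol at M06-2X/6-311+G(d,p), 38.3 kcal/mol at M06-2X/def2-TZVP and 42.8 kcal/mol at ωB97X-D/6-311+G(d,p).

Now the two sides of the reaction, with the furan and the alkyne apart from each other, in the same order of levels. The geometry's own level gives a reaction energy in electronic energy between the separate, relaxed molecules of the two sides at B3LYP-D3(BJ)/def2-SVP in the gas phase that comes to 17.2 kcal/mol. Then comes a reaction energy in electronic energy between the separate, relaxed molecules of the two sides at B3LYP/def2-SVP//B3LYP-D3(BJ)/def2-SVP in the gas phase that comes to 11.6 kcal/mol. The step also has a reaction energy in electronic energy between the separate, relaxed molecules of the two sides at B3LYP-D3(BJ)/6-31G(d)//B3LYP-D3(BJ)/def2-SVP in the gas phase that comes to 20.6 kcal/mol. Next stands a reaction energy in electronic energy between the separate, relaxed molecules of the two sides at M06-2X/6-311+G(d,p)//B3LYP-D3(BJ)/def2-SVP in the gas phase that comes to 14.9 kcal/mol. Beside it stands a reaction energy in electronic energy between the separate, relaxed molecules of the two sides at M06-2X/def2-TZVP//B3LYP-D3(BJ)/def2-SVP in the gas phase that comes to 13.6 kcal/mol. The series closes with a reaction energy in electronic energy between the separate, relaxed molecules of the two sides at ωB97X-D/6-311+G(d,p)//B3LYP-D3(BJ)/def2-SVP in the gas phase that comes to 17.4 kcal/mol.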